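`Cl[c:2]1o[cH:6][cH:9][cH:4]1.O=C1C=CC(=O)[CH:8]=[C:7]1Cl`

Notes to self on this cycloaddition. The bonds change in a ring made of C2, C4, C9, C6, C7 and C8; at the saddle point these six reacting atoms form the ring, and the approach is endo. Four of the atoms belong to the chlorofuran `Cl[c:2]1o[cH:6][cH:9][cH:4]1`: C2 carries the chlorine, C6 is the other carbon next to the ring oxygen, and C4 and C9 lie between them. The remaining two, C7 and C8, are the chlorine-bearing double bond of the quinone `O=C1C=CC(=O)[CH:8]=[C:7]1Cl`, with the chlorine on C7.

Reading the drawn structures through to `O=C1C=CC(=O)[C@H:8]2[C@:2]3(Cl)O[C@@H:6]([CH:9]=[CH:4]3)[C@@:7]12Cl`: C2-C8 forms and C6-C7 forms, two new bonds. C2-C4 drops to a single bond, C9-C6 drops to a single bond, and C8-C7 drops to a single bond. C4-C9 rises to a double bond. The oxygen stays bonded to C2 and C6 and ends up as a bridge in the product. The two chlorine-bearing carbons, C2 and C7, are not joined to each other; each bonds to the hydrogen-bearing end of the other partner.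

Convention before any energy: what follows is electronic energy at B3LYP-D3(BJ)/def2-SVP in the gas phase wherever nothing else is named, with each barrier counted from the separated molecules. The saddle point and the minima on both sides were optimised at that level, and every other level below is a single point on those structures.

How high is the barrier at the geometry's own level, and what does the step give back? The optimised structures yield a barrier in electronic energy above the separated molecules at B3LYP-D3(BJ)/def2-SVP in the gas phase that comes to 14.9 kcal/mol. Next to it stands a reaction energy in electronic energy between the separate, relaxed molecules of the two sides at B3LYP-D3(BJ)/def2-SVP in the gas phase that comes to -6.1 kcal/mol.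

What do the other levels say for the same saddle point? Starting with the pair that shares a functional name, I get a barrier in electronic energy above the separated molecules at M06-2X/6-31G(d)//B3LYP-D3(BJ)/def2-SVP in the gas phase that comes to 14.3 kcal/mol. As for the shift, set against B3LYP-D3(BJ)/def2-SVP, M06-2X/6-31G(d)//B3LYP-D3(BJ)/def2-SVP moves the barrier, counted from the separated molecules, by 0.6 kcal/mol, which counts as about the same, both in electronic energy in the gas phase. The reaction side there is a reaction energy in electronic energy between the separate, relaxed molecules of the two sides at M06-2X/6-31G(d)//B3LYP-D3(BJ)/def2-SVP in the gas phase that comes to -11.8 kcal/mol.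

Then its sibling: the single points return a barrier in electronic energy above the separated molecules at M06-2X/6-311+G(d,p)//B3LYP-D3(BJ)/def2-SVP in the gas phase that comes to 14.2 kcal/mol. Set against B3LYP-D3(BJ)/def2-SVP, M06-2X/6-311+G(d,p)//B3LYP-D3(BJ)/def2-SVP moves the barrier, counted from the separated molecules, by 0.7 kcal/mol, which counts as about the same, both in electronic energy in the gas phase. Alongside comes a reaction energy in electronic energy between the separate, relaxed molecules of the two sides at M06-2X/6-311+G(d,p)//B3LYP-D3(BJ)/def2-SVP in the gas phase that comes to -11.4 kcal/mol.

One level left. Computed here is a barrier in electronic energy above the separated molecules at PBE0-D3(BJ)/def2-TZVP//B3LYP-D3(BJ)/def2-SVP in the gas phase that comes to 14.7 kcal/mol, and the product side is a reaction energy in electronic energy between the separate, relaxed molecules of the two sides at PBE0-D3(BJ)/def2-TZVP//B3LYP-D3(BJ)/def2-SVP in the gas phase that comes to -9.5 kcal/mol. Set against B3LYP-D3(BJ)/def2-SVP, PBE0-D3(BJ)/def2-TZVP//B3LYP-D3(BJ)/def2-SVP moves the barrier, counted from the separated molecules, by 0.3 kcal/mol, which counts as about the same, both in electronic energy in the gas phase.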